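Look with me at the starting molecule, `C[c:6]1[cH:4][c:2](O)[nH][cH:8]1`, and read off what sits where. It is a five-membered ring with one nitrogen, and that nitrogen carries a hydrogen. C2 bears a hydroxyl group and is bonded to the nitrogen. C8 is the ring carbon on the other side of the nitrogen and carries a hydrogen. C6 bears the methyl group, and C4, with its hydrogen, lies between C6 and C2.

Now look at the product, `C[C:6]1=[CH:4][C@@:2]2(O)N[C@@H:8]12`. What has happened? C2 and C8, the two carbons flanking the nitrogen, are joined across the ring: C2-C8 forms. The nitrogen now bridges two carbons that are bonded to each other, so the product holds a three-membered ring and a four-membered ring that share the new bond. In the product a double bond is drawn between C6 and C4. At the saddle point the reacting atoms C2 and C8 form a ring of three atoms with the bridging nitrogen.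

What do you need before any energy means something? A convention, and here it is: energies are given in electronic energy at B3LYP-D3(BJ)/def2-SVP in the gas phase, unless something else is named, and a barrier is counted from the minimum at the reactant end of the path. The saddle point and the minima on both sides were optimised at B3LYP-D3(BJ)/def2-SVP, and each of the other levels is a single point on those structures.

How high is the climb from the starting molecule, and how does the answer depend on the level you name? For the crossing, keeping the structures of the saddle point and of the minima on both sides as B3LYP-D3(BJ)/def2-SVP gave them, the barrier in electronic energy above the minimum at the reactant end of the path in the gas phase is 96.5 kcal/mol at B3LYP-D3(BJ)/def2-SVP, 96.1 kcal/mol at B3LYP/def2-SVP and 92.9 kcal/mol at ωB97M-V/def2-TZVP.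

And the energy of the step itself, from one minimum to the other? At the level of the geometries the computation yields a 78.0 kcal/mol reaction energy in electronic energy between the minima at the two ends of the path at B3LYP-D3(BJ)/def2-SVP in the gas phase. With the dispersion term left out you get a 77.3 kcal/mol reaction energy in electronic energy between the minima at the two ends of the path at B3LYP/def2-SVP//B3LYP-D3(BJ)/def2-SVP in the gas phase. The third level returns a 71.1 kcal/mol reaction energy in electronic energy between the minima at the two ends of the path at ωB97M-V/def2-TZVP//B3LYP-D3(BJ)/def2-SVP in the gas phase.

Now set the barriers against the one at the geometry's own level, in the same order. For the second level, going from B3LYP-D3(BJ)/def2-SVP to B3LYP/def2-SVP//B3LYP-D3(BJ)/def2-SVP, in electronic energy in the gas phase, moves the barrier, counted from the minimum at the reactant end of the path, by 0.4 kcal/mol, which counts as about the same. For the third level, going from B3LYP-D3(BJ)/def2-SVP to ωB97M-V/def2-TZVP//B3LYP-D3(BJ)/def2-SVP, in electronic energy in the gas phase, lowers the barrier, counted from the minimum at the reactant end of the path, by 3.6 kcal/mol.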